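`C=C[N:1]=[N+:7]=[N-:3].c1coc([C:5]#[CH:9])c1`

Bonds to make: N1-C5 and N3-C9, in `C=C[N:1]=[N+:7]=[N-:3].c1coc([C:5]#[CH:9])c1>>C=C[n:1]1[n:7][n:3][cH:9][c:5]1-c1ccco1`. No bond breaks as drawn. N1 is the azide nitrogen that carries the vinyl group, N3 is the terminal nitrogen, and N7 is the central one between them. On the alkyne, C5 carries the furan ring and C9 carries the hydrogen. So the vinyl-bearing nitrogen ends up joined to the furan-bearing carbon, and the terminal nitrogen to the terminal carbon. The product has a five-membered ring of three nitrogens and two carbons. The vinyl group stays on N1 and the furan ring stays on C5.

As drawn, from left to right, this step is a 1,3-dipolar cycloaddition of an azide to an alkyne.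

Note on where the structures come from: the saddle point and the minima on both sides were optimised at B3LYP-D3(BJ)/def2-SVP. Every further level in these notes is a single point on those geometries.

Open questions. How high is the barrier to making N1-C5 and N3-C9? How much energy comes out between the two sides? And how far do those two numbers differ from one level to the next?

The setting, unless another is named: electronic energy, B3LYP-D3(BJ)/def2-SVP, the gas phase, with a barrier measured from the separated molecules. For this step the calculation has a 12.8 kcal/mol barrier in electronic energy above the separated molecules at B3LYP-D3(BJ)/def2-SVP in the gas phase. Over the whole step it finds a -71.7 kcal/mol reaction energy in electronic energy between the separate, relaxed molecules of the two sides at B3LYP-D3(BJ)/def2-SVP in the gas phase. Keep these two as the reference for every shift below.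

Next in line is M06-2X/6-311+G(d,p), on the same structures. What does the saddle point come to there? On those geometries the step comes out with a 19.7 kcal/mol barrier in electronic energy above the separated molecules at M06-2X/6-311+G(d,p)//B3LYP-D3(BJ)/def2-SVP in the gas phase. For the step as a whole it has a -70.6 kcal/mol reaction energy in electronic energy between the separate, relaxed molecules of the two sides at M06-2X/6-311+G(d,p)//B3LYP-D3(BJ)/def2-SVP in the gas phase. From B3LYP-D3(BJ)/def2-SVP to M06-2X/6-311+G(d,p)//B3LYP-D3(BJ)/def2-SVP the barrier, counted from the separated molecules, rises by 6.9 kcal/mol; both barriers are in electronic energy in the gas phase.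

Then the basis set changes and the rest of the name stays: M06-2X/def2-TZVP. Now the saddle point stands at a 22.2 kcal/mol barrier in electronic energy above the separated molecules at M06-2X/def2-TZVP//B3LYP-D3(BJ)/def2-SVP in the gas phase. The two sides are separated by a -68.1 kcal/mol reaction energy in electronic energy between the separate, relaxed molecules of the two sides at M06-2X/def2-TZVP//B3LYP-D3(BJ)/def2-SVP in the gas phase. From B3LYP-D3(BJ)/def2-SVP to M06-2X/def2-TZVP//B3LYP-D3(BJ)/def2-SVP the barrier, counted from the separated molecules, rises by 9.4 kcal/mol; both barriers are in electronic energy in the gas phase.

Two levels remain, ωB97X-D/def2-SVP and ωB97X-D/6-311+G(d,p). Start with the former, which shares its basis set with the geometry's level. Its single points give a 17.4 kcal/mol barrier in electronic energy above the separated molecules at ωB97X-D/def2-SVP//B3LYP-D3(BJ)/def2-SVP in the gas phase. The step overall comes to a -77.9 kcal/mol reaction energy in electronic energy between the separate, relaxed molecules of the two sides at ωB97X-D/def2-SVP//B3LYP-D3(BJ)/def2-SVP in the gas phase. From B3LYP-D3(BJ)/def2-SVP to ωB97X-D/def2-SVP//B3LYP-D3(BJ)/def2-SVP the barrier, counted from the separated molecules, rises by 4.6 kcal/mol; both barriers are in electronic energy in the gas phase.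

Last entry, the same structures once more. The saddle point now has a 19.6 kcal/mol barrier in electronic energy above the separated molecules at ωB97X-D/6-311+G(d,p)//B3LYP-D3(BJ)/def2-SVP in the gas phase. For the step overall the calculation arrives at a -71.9 kcal/mol reaction energy in electronic energy between the separate, relaxed molecules of the two sides at ωB97X-D/6-311+G(d,p)//B3LYP-D3(BJ)/def2-SVP in the gas phase. From B3LYP-D3(BJ)/def2-SVP to ωB97X-D/6-311+G(d,p)//B3LYP-D3(BJ)/def2-SVP the barrier, counted from the separated molecules, rises by 6.8 kcal/mol; both barriers are in electronic energy in the gas phase.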